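`CC(=O)C1(C)CC[C:7](=[O+:3][O-:6])CC1`

Straight off the drawing, at the reacting atoms: two ring methylene groups flank C7, O3 is double-bonded to C7, and O6 is bonded to O3 and to nothing else: `CC(=O)C1(C)CC[C:7](=[O+:3][O-:6])CC1>>CC(=O)C1(C)CC[C:7]2(CC1)[O:3][O:6]2`. As drawn, from left to right, this step is a closure of a carbonyl oxide to a dioxirane.

The left side is a carbonyl oxide built on a carbocycle. That ring has six atoms, all of them carbon. On both paths round the ring, two methylene groups separate C7 from the carbon bearing a methyl group and an acetyl group. C7 has no hydrogen; its partners are the two ring methylene carbons and O3. O3 carries the formal plus charge and O6 the formal minus charge. The right side is the dioxirane, a molecule with no formal charges as drawn. Its small ring has three atoms: one carbon and two oxygens. C7 is shared between this small ring and the carbocycle, which makes the product a spiro compound. O3 and O6 are each bonded to C7 and to one another. The one new bond is C7-O6, which forms between the carbon and the terminal oxygen. C7-O3 drops to a single bond. No bond breaks as drawn.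

The geometries come from B3LYP-D3(BJ)/def2-SVP and stay the same at both levels; the comparison is of electronic energies in the gas phase; a reaction energy is the difference between the reactant and the product, each at its lowest located minimum. The reaction energy of this step is -21.1 kcal/mol at B3LYP-D3(BJ)/def2-SVP, -25.9 kcal/mol at ωB97M-V/def2-TZVP: a shift of -4.8 kcal/mol. Within the class, over 32 counted steps, shifts run from -5.9 kcal/mol to -3.8 kcal/mol in eight cases of ten, with a median of -4.6 kcal/mol; among those counted, this step lies inside that span. Given a further step of the class, take 4.6 kcal/mol off the value at B3LYP-D3(BJ)/def2-SVP, and the result estimates that step's reaction energy at ωB97M-V/def2-TZVP; 1.3 kcal/mol is the margin, as far as that span reaches from the median; that margin is on the change of level alone. On this step: -21.1 kcal/mol less 4.6 kcal/mol gives -25.7 kcal/mol; the calculation at ωB97M-V/def2-TZVP has -25.9 kcal/mol, a gap of 0.2 kcal/mol, inside the margin; without the median shift the two values lie 4.8 kcal/mol apart.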